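`[H]/N=[C:4](\N)[O:9]O.C=[CH:1]C`

Notes to self on this four-center swap. Start with the drawing. C4 carries a doubly bonded nitrogen, a singly bonded nitrogen and O9, and O9 is tied to a second oxygen that ends in a hydrogen. C1 is the middle carbon of propene: it carries the methyl group, the double bond to the methylene end, and H1. The reaction as drawn: `[H]/N=[C:4](\N)[O:9]O.C=[CH:1]C>>[H]/N=[C:4](\N)[C:1](=C)C.O[OH:9]`.

Two bonds form, C1-C4 and H1-O9, and two break, C1-H1 and C4-O9. Go round the reacting atoms and they close a ring of four: C1, C4, O9, H1. Comparing the two sides of the arrow, C4 keeps both nitrogens and takes on C1. C1 keeps its methyl group and its double bond to the methylene end. O9 leaves with the second oxygen and takes H1, so hydrogen peroxide comes off. The oxygen-oxygen bond stands on both sides of the arrow.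

Now what the forecaster made of these structures, with no numbers in hand. The forecaster reasoned that this exchange would get no help from a favourable orbital match. It expected a very high barrier, since one of the bonds to break would be a strong vinylic carbon-hydrogen bond. The forecaster thought that C4-O9 would be comparatively weak, with a peroxide oxygen at one end and a carbon between two nitrogens at the other. It expected two stages on the path, with C4-O9 loosening first and the hydrogen transfer and the new carbon-carbon bond coming in a later phase. The forecaster argued that C1-H1 would have to be largely broken before H1-O9 was well developed. That should put the transition state late, closer to the products than to the reactant complex.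

On to the calculation, and the conventions for these notes: energies are given in electronic energy at B3LYP-D3(BJ)/def2-SVP in the gas phase, unless something else is named, and a barrier is counted from the complex of the two partners. For the bonds, the bond orders are of Wiberg's kind, in the IAO basis.

Take the four bonds of the ring on the way up: C1-C4, H1-O9, C1-H1 and C4-O9. 27% into the stretch of the path in which the bonds change, the electronic energy at B3LYP-D3(BJ)/def2-SVP in the gas phase stands at 59.1 kcal/mol above the complex of the two partners; C1-C4 is 2.17 Å long (bond order 0.14), H1-O9 is 1.61 Å long (0.07), C1-H1 is 1.07 Å long (0.80), C4-O9 is 1.60 Å long (0.77).

Where on the path does the top lie? The transition state comes at 47% of the stretch of the path in which the bonds change. How high is it? The calculation arrives at a barrier of 82.9 kcal/mol in electronic energy above the complex of the two partners at B3LYP-D3(BJ)/def2-SVP in the gas phase. Beside it stands a barrier of 88.1 kcal/mol in electronic energy above the complex of the two partners at ωB97M-V/def2-TZVP//B3LYP-D3(BJ)/def2-SVP in the gas phase. The blind forecast of 62.0 kcal/mol for the barrier in electronic energy above the complex of the two partners at B3LYP-D3(BJ)/def2-SVP in the gas phase lies 20.9 kcal/mol under the calculated value.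

As for the place of the top, the blind forecast that the transition state would be late does not hold: judged by how far the bond changes have come, the transition state is central. Next, the ring at the saddle point itself, bond against bond: at the transition state, C1-C4 is less advanced than C1-H1, and C4-O9 and H1-O9 are about equally far along at the transition state.

Do the two bonds that break go one after the other? Along the path C1-H1 and C4-O9 change together. The blind forecast that the path would run in two stages does not hold: the path runs in one stage.

Then the hydrogen in transit, which has one bond going and one coming. Where does each reach its midpoint? C1-H1 is half changed at 45% of the stretch of the path in which the bonds change, and H1-O9 is half changed at 48% of that stretch. Regarding the sequence of these two, the blind forecast that C1-H1 would change before H1-O9 along the path stays open: the calculation does not settle it.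

Past the top the ring deserves a second look: the same four distances, read in the same way. 74% into the stretch of the path in which the bonds change, the electronic energy at B3LYP-D3(BJ)/def2-SVP in the gas phase stands at 52.8 kcal/mol above the complex of the two partners; C1-C4 is 1.79 Å long (bond order 0.82), H1-O9 is 0.98 Å long (0.80), C1-H1 is 1.96 Å long (0.04), C4-O9 is 1.90 Å long (0.25). The point at 74% of that stretch is not the path's end: its energy stands 53.8 kcal/mol above the minimum at the product end of the path. The step as a whole comes with a reaction energy of -1.0 kcal/mol in electronic energy between the minima at the two ends of the path at B3LYP-D3(BJ)/def2-SVP in the gas phase.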